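What could the forecaster see, and what not? It saw the reaction `C#C[CH2:6][CH2:5][OH:3]>>C#C[CH3:6].[O:3]=[CH2:5]`, the list of bonds that change, and the setting of the calculation. It saw no length, no bond order and no energy.

The structures alone say this. In the reactant `C#C[CH2:6][CH2:5][OH:3]` the hydroxyl hydrogen H3 sits on O3, and C5 links O3 to C6, the methylene carbon next to the triple bond. In the products `C#C[CH3:6]` and `[O:3]=[CH2:5]` things stand otherwise. C6-H3 forms. O3-H3 breaks. C5-C6 breaks. O3-C5 rises to a double bond. The reacting atoms O3, H3, C6 and C5 make a ring of four.

What did the forecaster make of that ring? The forecaster reasoned that a four-centre hydrogen transfer gives poor orbital overlap, so the barrier should be very high. It reasoned that the hydrogen would have to move in a short, bent arrangement while two sigma bonds rearrange at once. The forecaster thought that the alkyne could delocalise whatever radical-like or carbanion-like character builds on C6, and that this should weaken the bond to C5 and take something off the barrier. The forecaster assumed that the products would stand above the reactant in energy. From this the forecaster inferred that the transition state should be late, with the carbon-carbon bond much stretched and the oxygen-hydrogen bond clearly lengthened.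

Before any number, what has to be known about its origin?

The energies at ωB97X-D3/def2-TZVP are electronic energies in the gas phase, each side as the set optimised it, the molecules of a side together as one complex: the energies and the saddle point come from the data set of Grambow, Pattanaik and Green, which checked that the motion of the imaginary mode fits the bonds that change and reports no path followed down from the saddle point. Ours, at B3LYP-D3(BJ)/def2-SVP on the set's geometries, are the bond orders (Wiberg, IAO basis), the IAO charges and any energy named at that level.

How long are the changing bonds at the saddle point? The calculation gives lengths of 1.39 Å for C6-H3 and 1.33 Å for O3-H3 and 1.99 Å for C5-C6 at the transition state. What were the two breaking bonds to begin with? The calculation gives an O3-H3 distance of 0.96 Å in the reactant and a C5-C6 distance of 1.53 Å.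

Lengths are one measure; what do the bond orders say of the same picture? On how much of each change is made: C5-C6 has made 58% of its change in bond order at the transition state, and C6-H3 has made 29% of its change in bond order. For the bond to oxygen, O3-H3 has made 73% of its change in bond order. For all three, on average the three forming and breaking bonds stand at 53% of their change in bond order. The calculation also gives O3-C5 with a bond order of 1.20.

Does charge gather on C6? The calculation gives C6 with a charge of -0.28 e in the reactant and C6 with a charge of -0.44 e at the transition state.

How high is the saddle point? The calculation gives a 93.3 kcal/mol barrier above the reactant. Where does the product side stand? The calculation gives a reaction energy that comes to 15.0 kcal/mol. For the way back it gives a 78.2 kcal/mol reverse barrier above the products' complex.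

Now the verdicts, item by item. On the oxygen-hydrogen length: the blind forecast of 1.30 Å for O3-H3 at the transition state came out 0.03 Å too short, which counts as a hit. On the carbon-carbon length: the forecast of 2.10 Å for C5-C6 came out 0.11 Å too long, which counts as a hit. On the place of the saddle point: the blind forecast that the transition state would be late does not hold: this is a central transition state. On the height: the blind forecast of 78.0 kcal/mol for the barrier came out 15.3 kcal/mol too low.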